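`C[S:2]CCCC#N.C1CC1[C:6](=[O:8])[O:3][OH:5]`

Which groups sit on the reacting atoms? Sulfur S2 carries a methyl group and a chain of three methylenes that ends in the cyano group. In the other molecule, C6 carries a cyclopropyl ring, the carbonyl oxygen O8 and O3. O3 is joined to O5, and O5 carries H5.

What do the drawn structures say changes? The step is `C[S:2]CCCC#N.C1CC1[C:6](=[O:8])[O:3][OH:5]>>C[S@:2](CCCC#N)=[O:5].C1CC1[C:6]([OH:8])=[O:3]`. Two bonds form, S2-O5 and H5-O8, and two break, O5-H5 and O5-O3. C6-O8 drops to a single bond, and O3-C6 rises to a double bond.

As drawn, from left to right, this step is an oxidation of a sulfide or thiophene at sulfur by a peracid.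

The barrier is computed for the neutral sulfide and the neutral peracid in the gas phase, so it gives no rate, and this step alone does not show how a sulfide compares with its sulfoxide.

What barrier should such a step have? The forecaster pictured the lone pair of S2 attacking O5 along the axis of the weak O5-O3 bond. It reasoned that H5 would move to O8 in the same motion, and that one cyclic transition state would carry the four drawn bond changes. The forecaster thought the cyano group too remote from S2 to matter much. The cyclopropyl ring on C6 should also move the barrier only a little.

How much energy should the step release? The forecaster reasoned that a strong, polar sulfur-oxygen bond would replace the very weak O5-O3 bond. That exchange was expected to dominate the reaction energy.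

The calculation now takes over, and the level is ωB97M-V/def2-TZVP//B3LYP-D3(BJ)/def2-SVP in the gas phase, the energies are given in electronic energy and a barrier is counted from the separated molecules, unless something else is named.

How high is the saddle point? The climb comes to a 14.9 kcal/mol barrier at ωB97M-V/def2-TZVP//B3LYP-D3(BJ)/def2-SVP in the gas phase, in electronic energy, above the separated molecules. The blind forecast of 12.0 kcal/mol for the barrier in electronic energy above the separated molecules at ωB97M-V/def2-TZVP//B3LYP-D3(BJ)/def2-SVP in the gas phase was 2.9 kcal/mol too low.

What happens to this number on the same structures at other levels? On the geometries optimised at B3LYP-D3(BJ)/def2-SVP, the saddle point's and those of the minima on both sides, the barrier in electronic energy above the separated molecules in the gas phase comes to 2.7 kcal/mol at B3LYP-D3(BJ)/def2-SVP, 8.1 kcal/mol at B3LYP/6-31G(d), 2.9 kcal/mol at B3LYP-D3(BJ)/6-31G(d), 4.5 kcal/mol at B3LYP-D3(BJ)/def2-TZVP and 14.9 kcal/mol at ωB97M-V/def2-TZVP.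

How far does each of the three B3LYP variants stand from the geometry's own level? To begin with, in electronic energy in the gas phase, the change from B3LYP-D3(BJ)/def2-SVP to B3LYP/6-31G(d)//B3LYP-D3(BJ)/def2-SVP raises the barrier, counted from the separated molecules, by 5.4 kcal/mol. Next, in electronic energy in the gas phase, the change from B3LYP-D3(BJ)/def2-SVP to B3LYP-D3(BJ)/6-31G(d)//B3LYP-D3(BJ)/def2-SVP moves the barrier, counted from the separated molecules, by 0.2 kcal/mol: the two values count as about the same. Then, in electronic energy in the gas phase, the change from B3LYP-D3(BJ)/def2-SVP to B3LYP-D3(BJ)/def2-TZVP//B3LYP-D3(BJ)/def2-SVP raises the barrier, counted from the separated molecules, by 1.8 kcal/mol.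

Where does the step lead? The two sides differ by a reaction energy of -43.6 kcal/mol at ωB97M-V/def2-TZVP//B3LYP-D3(BJ)/def2-SVP in the gas phase, in electronic energy, between the separate, relaxed molecules of the two sides. The blind forecast of -55.0 kcal/mol for the reaction energy in electronic energy between the separate, relaxed molecules of the two sides at ωB97M-V/def2-TZVP//B3LYP-D3(BJ)/def2-SVP in the gas phase was 11.4 kcal/mol too low. The path itself has a reaction energy of -52.2 kcal/mol at ωB97M-V/def2-TZVP//B3LYP-D3(BJ)/def2-SVP in the gas phase, in electronic energy, between the minima at the two ends of the path. The geometry's own level has a reaction energy of -42.8 kcal/mol at B3LYP-D3(BJ)/def2-SVP in the gas phase, in electronic energy, between the minima at the two ends of the path.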